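The step as drawn, with labels on the reacting atoms, is `CC[N+:4](=[CH2:9])[C-:5](C#N)[C:2](COC(C)=O)=[O:8]>>CC[N:4]1[CH2:9][O:8][C:2](COC(C)=O)=[C:5]1C#N`.

The step drawn here, read from left to right, is a ring closure of an acyl azomethine ylide to a 4-oxazoline.

Which groups sit on the reacting atoms of the ylide `[CH2:9]=[N+:4](CC)[C-:5](C#N)[C:2](=[O:8])COC(C)=O`? N4 carries an ethyl group and the formal positive charge, and a double bond joins it to the methylene carbon C9. Its neighbour C5 carries the formal negative charge and a cyano group. C5 is bonded to C2, a carbonyl carbon with O8 as its oxygen and an acetoxymethyl group as its other substituent.

What stands on the other side? The product is `CC[N:4]1[CH2:9][O:8][C:2](COC(C)=O)=[C:5]1C#N`, a neutral five-membered ring with N4, C9, O8, C2 and C5 as its members and no formal charges.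

Which bonds are new, and which are gone? One bond is new: C9-O8 forms between the methylene carbon and the carbonyl oxygen, and it closes the ring. No atom leaves the molecule, and no bond breaks outright. N4-C9 drops to a single bond, and C2-O8 drops to a single bond as well. C5-C2 rises to a double bond. That double bond carries the cyano group at C5 and the acetoxymethyl group at C2.

Both reaction energies are differences between the reactant and the product, each at its lowest located minimum, product side less reactant side; a single level serves throughout, B3LYP-D3(BJ)/def2-SVP in the gas phase, for geometries and harmonic frequencies too; the class is one in which one molecule becomes another; each species counts as an ideal gas at 1 atm, 298.15 K; what is called the entropy term is minus the temperature times the change of entropy: plus where entropy is lost, minus where it is gained.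

The correction of this step is +2.5 kcal/mol: its reaction energy is -3.7 kcal/mol in electronic energy and -1.2 kcal/mol in free energy.

As many molecules come out as went in, so free motion is neither won nor lost to speak of: the entropy term alone comes to +1.8 kcal/mol; beside the entropy term stands +0.7 kcal/mol of zero-point energy and thermal enthalpy.

Over 17,607 computed steps of every class in which one molecule becomes another (up to 26 non-hydrogen atoms), +0.1 kcal/mol is the median correction, and from -1.6 kcal/mol to +3.1 kcal/mol lie four in five; where no class is known, the rule by the count of molecules adds nothing to the electronic reaction energy; keep a margin of 3.0 kcal/mol.

Taken by itself, this class has 55 counted steps with a median correction of +1.3 kcal/mol, and +0.8 kcal/mol to +1.8 kcal/mol holds four in five; this step's own correction lies over that range.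

For a further step of the class: add 1.3 kcal/mol to its electronic reaction energy to obtain the one in free energy; margin 0.5 kcal/mol (how far that range reaches from its median: at least four in five of the counted steps stay within that margin); what the margin covers is the correction's spread, not the error of a reaction energy.

Worked on this step, the rule by the count of molecules keeps -3.7 kcal/mol; the calculation has -1.2 kcal/mol; the two lie 2.5 kcal/mol apart, inside the count's margin of 3.0 kcal/mol.

Worked with the class's median, -3.7 kcal/mol plus 1.3 kcal/mol comes to -2.4 kcal/mol, which lies 1.2 kcal/mol from the computed -1.2 kcal/mol, outside the class's margin of 0.5 kcal/mol; the nearer estimate is the class's.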